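The two reactions as drawn are `C/[C:7](=[CH:8]/[C:3](c1ccco1)=[O:6])[O:1][CH:5]=O>>C[C:7](/[CH:8]=[C:3](/c1ccco1)[O:6][CH:5]=O)=[O:1]` and `C/[C:7](=[CH:8]/[C:3](C1OCCO1)=[O:6])[O:1][CH:5]=O>>C[C:7](/[CH:8]=[C:3](/C1OCCO1)[O:6][CH:5]=O)=[O:1]`.

One class holds both reactions shown: taken from left to right as drawn, either one is a 1,5-shift of an acyl group between the two oxygens of an enol ester of a 1,3-dicarbonyl compound.

The 2-furyl member and the 1,3-dioxolan-2-yl member differ in a single group, the one bonded to C3. That group is a 2-furyl ring in the 2-furyl member and a 1,3-dioxolan-2-yl ring, joined through the ring carbon between its two oxygens, in the 1,3-dioxolan-2-yl member. On the left-hand side of each reaction stands an enol ester: the formyl carbon C5 is bonded to O1, O1 to C7, C7 is double-bonded to C8, and C8 is bonded to the ketone carbon C3, whose carbonyl oxygen is O6. On the right-hand side stands an isomeric enol ester, in which C5 is bonded to O6 and O1 is the carbonyl oxygen of a ketone at C7. In both reactions O6-C5 forms and O1-C5 breaks. C7-O1 rises to a double bond, as does C3-C8; O6-C3 drops to a single bond, as does C8-C7. On both sides the changed group sits directly on an atom whose bonds change.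

For both members the reaction energy is taken between the reactant and the product, each at its lowest located minimum, right-hand side less left-hand side; structures are not part of the comparison: reactants and products are those optimised at B3LYP-D3(BJ)/def2-SVP for both levels; the four reaction energies are electronic energies, computed for the gas phase; two reaction energies within 1.0 kcal/mol of each other are too close to call; otherwise the more negative one is named as the lower.

The reaction energies at B3LYP-D3(BJ)/def2-SVP are 0.2 kcal/mol (the 2-furyl member) and -2.2 kcal/mol (the 1,3-dioxolan-2-yl member); the two differ by 2.4 kcal/mol, with the 1,3-dioxolan-2-yl member the lower.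

At ωB97M-V/def2-TZVP the 2-furyl member shows a reaction energy of 0.4 kcal/mol, the 1,3-dioxolan-2-yl member one of -2.0 kcal/mol; the difference comes to 2.4 kcal/mol, and the lower value belongs to the 1,3-dioxolan-2-yl member.

The difference, the 1,3-dioxolan-2-yl member's reaction energy less the 2-furyl member's, is what a formal exchange would cost or give: the 1,3-dioxolan-2-yl member's reaction forwards together with the 2-furyl member's backwards.

The step from B3LYP-D3(BJ)/def2-SVP to ωB97M-V/def2-TZVP changes the reaction energy of the 2-furyl member by +0.2 kcal/mol and that of the 1,3-dioxolan-2-yl member by +0.2 kcal/mol: the difference stays at -2.4 kcal/mol, the same to the tenth.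

For 310 pairs from 234 reactions of the class, a pair's difference changes by a median of 0.3 kcal/mol, against 0.3 kcal/mol for a reaction energy alone, both as sizes; in eight pairs out of ten the change is 0.8 kcal/mol or less; a lower member can be named at B3LYP-D3(BJ)/def2-SVP in 83 pairs: at ωB97M-V/def2-TZVP the same member is lower in 56, the other in none, and the call is too close in 27; that count includes this pair.

If the pair is a new one of this class, the difference at ωB97M-V/def2-TZVP can be put equal to the one at B3LYP-D3(BJ)/def2-SVP, a rule that is off by 0.8 kcal/mol or less eight times out of ten; the lower member stays the lower in 56 of 83 pairs that can be ranked; for a single reaction energy the median shift, 0.3 kcal/mol, is not above the 0.3 kcal/mol by which a difference changes; whether either level is right in itself, these counts do not say.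

In this pair the difference is the same to the tenth at both settings, within the rule's 0.8 kcal/mol; at B3LYP-D3(BJ)/def2-SVP as at ωB97M-V/def2-TZVP, the lower reaction energy belongs to the 1,3-dioxolan-2-yl member.

How often such an estimate holds was counted on some computed cases of the class; for further cases it may hold less often.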